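At the reactant end of the path, before any bond has started to change, every atom sits as drawn on the left of this reaction: `CC[C@@:8]1(c2ccc(Br)cc2)[CH2:2][C:9](=O)[O:7]1>>CC[C:8](c1ccc(Br)cc1)=[CH2:2].O=[C:9]=[O:7]`.

As drawn, from left to right, this step is a loss of carbon dioxide from a beta-lactone ([2+2] cycloreversion to an alkene).

What is the molecule at this end? The reactant `CC[C@@:8]1(c2ccc(Br)cc2)[CH2:2][C:9](=O)[O:7]1` holds a four-membered ring. In the labelled drawing that ring is made of C8, C2, C9 and O7: C8 is joined to C2, C2 to C9, C9 to O7, and O7 back to C8.

What does each of these atoms carry? C8 bears two groups outside the ring, an ethyl group and a phenyl ring with a bromine atom para to the attachment. With O7 and C2 these make four different substituents, and C8 is drawn as a stereocentre. C2 is a methylene carbon with two hydrogens, and it stands next to both C8 and C9. C9 is the carbonyl carbon: it has a double bond to its oxygen outside the ring, a single bond to O7, and no hydrogen. O7 has nothing beyond its two ring bonds.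

Which bonds break? Two ring bonds break, C2-C9 and C8-O7. They stand opposite each other in the ring: C2-C9 joins the methylene carbon to the carbonyl carbon, and C8-O7 joins the substituted carbon to the ring oxygen.

What becomes of the other two ring bonds? C2-C8 rises to a double bond. O7-C9 rises to a double bond as well.

What leaves the ring, then? The four ring atoms end up in two molecules. The alkene `[CH2:2]=[C:8](CC)c1ccc(Br)cc1` has C8 and C2 as its double-bonded carbons. Its C8 carries the ethyl group and the bromophenyl ring, and its C2 is a methylene end. The second product, `O=[C:9]=[O:7]`, is carbon dioxide: C9 with O7 and the carbonyl oxygen, each double-bonded to it. As drawn, C8 is a stereocentre in the reactant and a carbon of the alkene in the product.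

The path runs from this reactant over a saddle point and down to the alkene and carbon dioxide. Where on that path does the saddle point lie, and where does it stand among steps of its kind?

Energies are electronic, at B3LYP-D3(BJ)/def2-SVP in the gas phase, counted from the minimum at the reactant end of the path; how far a bond has come means the share made of its change in Wiberg bond order between the path's two ends. This step's barrier is 27.9 kcal/mol and its reaction energy -16.9 kcal/mol. The saddle point has C2-C9 at 1.70 Å (bond order 0.67) and C8-O7 at 2.29 Å (bond order 0.13).

At the saddle point the two breaking bonds have come 57% of their way on the mean; its class, 142 steps computed alike, has a median of 59%, with eight of ten from 57% to 60%: this step lies at the lower edge of that span, within a point of its end. These steps split at their median reaction energy, -14.7 kcal/mol: the more downhill half has its saddle points at a median of 59%, the other half at 59%: within a point of each other: in this class the two halves do not part; this step is of the more downhill half. Over 87 classes computed alike the classes' saddle points lie at a median of 27% in the most downhill third of the classes, by their median reaction energies (-107.9 kcal/mol to -31.5 kcal/mol), of 39% in the middle third and of 51% in the third at the uphill end (-9.5 kcal/mol to +39.7 kcal/mol); this step's class, at -14.7 kcal/mol, stands in the middle third; for related steps textbooks know this direction, the more downhill the earlier the saddle point, as the Hammond postulate.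

Over the steps of this step's class the bond in C2-C9's place is the further along at the saddle point in 0 of every 100, the one in C8-O7's place in 98; in 2 the two are level or no call can be made; in this step C8-O7 is the further along. On a next step of this step's class allow for 2 points to either side of the class's median: eight of ten or more of its steps lie within that. With the geometries unchanged, a better level, ωB97M-V/def2-TZVP, gives this step a barrier of 35.4 kcal/mol.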